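Start with the groups that sit on or next to the reacting atoms in the drawing: `CC(=O)[C:5]#[N+:9][O-:8].C/[CH:1]=[N:6]/C>>CC(=O)[C:5]1=[N:9][O:8][C@H:1](C)[N:6]1C`. The step drawn here, read from left to right, is a 1,3-dipolar cycloaddition of a nitrile oxide to an imine. What do you see on the nitrile oxide? Its reacting atoms run in a chain: C5, N9, O8. C5 carries an acetyl group, which places a carbonyl right next to the reacting carbon, and its only other link is the triple bond to N9. N9 has the formal positive charge, and O8, at the end of the chain, has the formal negative charge. What about the imine? C1 carries a methyl group and one hydrogen, N6 carries a methyl group, and a double bond joins C1 and N6.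

Which atoms have to meet? Read the labels across the arrow. N6 ends up bonded to C5, and O8 ends up bonded to C1, so two bonds form: C5-N6 and O8-C1. And the bonds already there? C5-N9, a triple bond on the left, is drawn as a double bond on the right, and N6-C1 drops to a single bond. N9-O8 is drawn as a single bond on both sides. At the saddle point the reacting atoms form a ring of five atoms.

What is new in the product? The two new bonds close a five-membered ring, and neither formal charge remains. C1 is now a stereocentre bearing its methyl group and hydrogen, N6 has three single bonds, and C5 still bears the acetyl group.

Geometries from B3LYP-D3(BJ)/def2-SVP; on them electronic energies in the gas phase, barriers from the separated molecules. Between B3LYP-D3(BJ)/def2-SVP and B3LYP-D3(BJ)/def2-TZVP this step's barrier moves by +3.1 kcal/mol: from 4.3 kcal/mol to 7.4 kcal/mol. Its class, 50 steps computed alike, has a median of +3.1 kcal/mol for that change, with eight of ten from +2.0 kcal/mol to +4.2 kcal/mol: this step lies inside that span. A next step of this class computed alike: its barrier at B3LYP-D3(BJ)/def2-SVP plus the class's median, give or take 1.1 kcal/mol, is what to expect at B3LYP-D3(BJ)/def2-TZVP: it held in eight of ten or more of these steps. For this step too the sum came within the allowance: 7.4 kcal/mol, 0.0 kcal/mol from its barrier at B3LYP-D3(BJ)/def2-TZVP; without the median added the miss is 3.1 kcal/mol; this step is one of the 50 steps counted.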